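`N[C:4](=[CH2:2])[CH:3]=[CH2:6]`

Both members are open-chain dienes in which the two methylene ends, C2 and C6, must join to give a four-membered ring. The hydrogen member is `N[C:4](=[CH2:2])[CH:3]=[CH2:6]`, and its ring product is `NC1=CCC1`. The amino member is `N[C:3](=[CH2:6])[C:4](N)=[CH2:2]`, which gives `N[C:3]1=[C:4](N)[CH2:2][CH2:6]1`. In each, C4 bears an amino group. The one change is made on C3, which bears hydrogen in one member and a second amino group in the other. C3 takes no part in the new bond itself. It is joined to C6, one end of that bond, and to C4. As drawn, C2-C6 forms, C4-C2 drops to a single bond, C3-C6 drops to a single bond, and C4-C3 rises to a double bond.

From the structures alone, the forecaster reasoned that the inner carbons pass from a conjugated diene toward one localized alkene carrying the amino groups directly. It thought that two amino groups on this developing double bond would support one another beyond what one group does, which is probably mistaken, since donors at opposite ends of one double bond tend to work against each other. The forecaster argued that two neighbouring amino groups would compete for the same conjugated framework in the open diene, and that this would put the starting point of the amino member up in energy. The forecaster therefore expected the amino member to have the lower barrier. The gap should stay limited, it reasoned, since neither amino group touches the atoms that form the new bond.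

For what follows, energies are given in electronic energy at ωB97M-V/def2-TZVP//B3LYP-D3(BJ)/def2-SVP in the gas phase, unless something else is named, and a barrier is counted from the minimum at the reactant end of the path. On the order of the two barriers: the blind forecast that the amino member would have the lower barrier does not hold: the barrier in electronic energy above the minimum at the reactant end of the path at ωB97M-V/def2-TZVP//B3LYP-D3(BJ)/def2-SVP in the gas phase for the hydrogen member, 42.7 kcal/mol, is lower than that for the amino member, 44.3 kcal/mol. Set side by side, the barrier in electronic energy above the minimum at the reactant end of the path at ωB97M-V/def2-TZVP//B3LYP-D3(BJ)/def2-SVP in the gas phase of the amino member lies 1.6 kcal/mol above that of the hydrogen member. The blind forecast of 2.0 kcal/mol for the gap by which the amino member would lie below the other, both barriers taken in electronic energy above the minimum at the reactant end of the path at ωB97M-V/def2-TZVP//B3LYP-D3(BJ)/def2-SVP in the gas phase, came out 3.6 kcal/mol too large.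

The next question is how each transition state looks; here the bond orders are of Wiberg's kind, in the IAO basis, at B3LYP-D3(BJ)/def2-SVP. The bond to ask about is C2-C6, whose C6 end is joined to the changed carbon. In the calculation, the share of its change in bond order that C2-C6 has made at the transition state of the hydrogen member, 59%, and that at the transition state of the amino member, 61%, are about the same. As for the place on the path, the transition state of the hydrogen member is central, and the transition state of the amino member is late. At the product end of the step, the reaction energy in electronic energy between the minima at the two ends of the path at ωB97M-V/def2-TZVP//B3LYP-D3(BJ)/def2-SVP in the gas phase for the hydrogen member, 5.0 kcal/mol, is lower than that for the amino member, 9.7 kcal/mol. The geometry's own level gives a 42.0 kcal/mol barrier in electronic energy above the minimum at the reactant end of the path at B3LYP-D3(BJ)/def2-SVP in the gas phase for the hydrogen member. Its counterpart is a 43.6 kcal/mol barrier in electronic energy above the minimum at the reactant end of the path at B3LYP-D3(BJ)/def2-SVP in the gas phase for the amino member.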